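In `C=C/[CH:5]=[N+:2](/C)[CH2-:7].FC(F)(F)[CH:9]=[CH2:8]>>C=C[C@@H:5]1[N:2](C)[CH2:7][CH2:8][C@H:9]1C(F)(F)F`, C5-C9 and C7-C8 are the bonds to be made, and C5-N2 and C9-C8 are the double bonds to be given up. As drawn, from left to right, this step is a 1,3-dipolar cycloaddition of an azomethine ylide to an alkene. Three atoms of the azomethine ylide `C=C/[CH:5]=[N+:2](\[CH2-:7])C` take part: C5, N2 and C7. C5 is double-bonded to N2 and bears one hydrogen and a vinyl group. The vinyl double bond stands outside the list of changing bonds and is carried into the product as drawn. N2 bears a methyl group and the formal positive charge. C7 is a methylene carbon with the formal negative charge, joined to N2 by a single bond as drawn. The alkene `[CH2:8]=[CH:9]C(F)(F)F` offers its two doubly bonded carbons, C9 and C8. C9 bears one hydrogen and the trifluoromethyl group, and C8 is the methylene end with two hydrogens. C5-C9 forms between the vinyl-bearing carbon of the ylide and the trifluoromethyl-bearing carbon of the alkene. C7-C8 forms between the two methylene carbons. C5-N2 drops to a single bond, and C9-C8 drops to a single bond. The saddle point of this step holds the reacting atoms in a ring of five atoms and is endo. The product `C=C[C@H:5]1[C@H:9](C(F)(F)F)[CH2:8][CH2:7][N:2]1C` has a new saturated five-membered ring containing N2, with the vinyl group on C5, the trifluoromethyl group on the adjacent C9 and the methyl group on N2; it carries no formal charges, and C5 and C9 are stereocentres. Barriers from the complex of the two partners, in electronic energy, in the gas phase, on geometries optimised at B3LYP-D3(BJ)/def2-SVP. A complex of the two molecules lies 7.0 kcal/mol below them at M06-2X/def2-TZVP, and the saddle point 3.6 kcal/mol below them: counted from the separated molecules the barrier would be negative, so the barriers here count from the complex. Between M06-2X/def2-TZVP and ωB97M-V/def2-TZVP this step's barrier moves by -0.4 kcal/mol: from 3.4 kcal/mol to 3.0 kcal/mol. The 308 steps of its class computed alike show -0.3 kcal/mol in the median for that change, eight of ten between -0.6 kcal/mol and +0.2 kcal/mol: this step lies inside that span. Between M06-2X/def2-TZVP and ωB97M-V/def2-TZVP the class's median move is small, -0.3 kcal/mol: on a next step of this class computed alike it is the allowance that counts: 0.5 kcal/mol around the barrier at M06-2X/def2-TZVP with the median added, as in eight of ten or more of these steps. On this step itself 3.4 kcal/mol with the median added gives 3.1 kcal/mol, 0.1 kcal/mol from the 3.0 kcal/mol at ωB97M-V/def2-TZVP: within that allowance; with nothing added the two barriers lie 0.4 kcal/mol apart; this step is one of the 308 steps counted.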